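`CO[C:4]1=[C:5](c2ncco2)[CH2:3][O:8][C:1](=O)[CH2:6]1`

The bonds to be made and broken carry the labels C1, C3, C4, C5, C6 and O8 in this reaction: `CO[C:4]1=[C:5](c2ncco2)[CH2:3][O:8][C:1](=O)[CH2:6]1>>CO[C:4]([C:5](c1ncco1)=[CH2:3])=[CH2:6].O=[C:1]=[O:8]`. As drawn, from left to right, this step is a retro-hetero-Diels-Alder loss of carbon dioxide from a 3,6-dihydro-2-pyranone to a diene.

The starting material `CO[C:4]1=[C:5](c2ncco2)[CH2:3][O:8][C:1](=O)[CH2:6]1` is a six-membered ring with one oxygen in it. Going round from O8, the ring runs through C1, C6, C4, C5 and C3 and back to O8. C1 is the carbonyl carbon of a cyclic ester: it carries an oxygen outside the ring by a double bond, and it is single-bonded to O8 and to C6. C6 is a methylene group between C1 and C4, and C3 is a methylene group between C5 and O8. C4 and C5 are the two ends of the one carbon-carbon double bond in the ring. C4 carries a methoxy group. C5 carries an oxazole ring, joined through the carbon that lies between the nitrogen and the oxygen of that ring. No bond in either group changes as drawn.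

Two bonds break in this step, C6-C1 and C3-O8. Both are bonds of the six-membered ring, so the ring opens and two molecules come apart. C1 leaves with O8 and the carbonyl oxygen, and O8-C1 rises to a double bond, which gives carbon dioxide, `O=C=O`. The four remaining ring carbons make up the diene `[CH2:6]=[C:4](OC)[C:5](=[CH2:3])c1ncco1`: C6-C4 rises to a double bond, C5-C3 rises to a double bond, and C4-C5 drops to a single bond. In it, C6 and C3 are terminal methylene carbons, with the methoxy group still on C4 and the oxazole ring still on C5.

Counted from the reactant at its lowest located minimum: electronic energies, gas phase, geometries from B3LYP-D3(BJ)/def2-SVP throughout. +3.6 kcal/mol: by so much this step's barrier moves from B3LYP-D3(BJ)/def2-SVP, 33.4 kcal/mol, to ωB97M-V/def2-TZVP, 37.0 kcal/mol. Over 476 steps of the class, computed alike, that change has a median of +5.8 kcal/mol; its middle eight tenths run from +4.9 kcal/mol to +7.3 kcal/mol: this step lies under the lower end of that span. A next step of this class computed alike: its barrier at B3LYP-D3(BJ)/def2-SVP plus the class's median, give or take 1.5 kcal/mol, is what to expect at ωB97M-V/def2-TZVP: it held in eight of ten or more of these steps. For this step the sum did not come within the allowance: 39.2 kcal/mol, 2.2 kcal/mol from its barrier at ωB97M-V/def2-TZVP.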